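`C[Si](C)(C)C[C:6]1=[C:3](C(F)(F)F)[CH2:1][N:8]=[N:5][CH2:4]1>>C[Si](C)(C)C[C:6]([C:3](C(F)(F)F)=[CH2:1])=[CH2:4].[N:8]#[N:5]`

`CC(C)[C:6]1=[C:3](C(F)(F)F)[CH2:1][N:8]=[N:5][CH2:4]1>>CC(C)[C:6]([C:3](C(F)(F)F)=[CH2:1])=[CH2:4].[N:8]#[N:5]`

Taken from left to right as drawn, each of the two reactions is a retro-Diels-Alder loss of dinitrogen from a 3,6-dihydropyridazine to a diene.

The (trimethylsilyl)methyl member and the isopropyl member differ in one group, the group on C6. Each left-hand side is one molecule, a six-membered ring that holds two nitrogen atoms bonded to each other. The ring atoms are C6, C3, C1, N8, N5 and C4, in that sequence, and a trifluoromethyl group stands on C3. Each right-hand side holds two molecules: dinitrogen, made of N5 and N8, and an open-chain diene, with C1 and C4 as its methylene ends and C3 and C6 as its inner carbons.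

In both members, the bonds C1-N8 and C4-N5 are gone, so the ring is gone as well. C1-C3 and C4-C6, each single on the left, rise to double bonds on the right. C3-C6 drops to a single bond. N5-N8, a double bond on the left, is a triple bond on the right.

The changed group sits on C6 on each side, and C6 is itself an atom whose bonds change, those to C3 and C4. In the ring, C4 stands between C6 and N5. In the diene, C6 stands between C4 and C3.

The four reaction energies are electronic energies, computed for the gas phase; structures are not part of the comparison: reactants and products are those optimised at B3LYP-D3(BJ)/def2-SVP for both levels; right-hand side less left-hand side, taken between the separate, relaxed molecules of the two sides: that is either member's reaction energy; lower means more negative or less positive, and a lower member is named only where the two differ by more than 1.0 kcal/mol.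

At B3LYP-D3(BJ)/def2-SVP, -25.6 kcal/mol is computed as the reaction energy of the (trimethylsilyl)methyl member, -27.9 kcal/mol as that of the isopropyl member: the isopropyl member is lower in reaction energy by 2.3 kcal/mol.

Taken at ωB97M-V/def2-TZVP, the reaction energy is -31.6 kcal/mol in the (trimethylsilyl)methyl member's case and -34.4 kcal/mol in the isopropyl member's; the two differ by 2.8 kcal/mol, with the isopropyl member the lower.

On paper, the isopropyl member's reaction forwards and the (trimethylsilyl)methyl member's backwards add up to an exchange, whose energy is the isopropyl member's reaction energy less the (trimethylsilyl)methyl member's.

The step from B3LYP-D3(BJ)/def2-SVP to ωB97M-V/def2-TZVP changes the reaction energy of the (trimethylsilyl)methyl member by -6.0 kcal/mol and that of the isopropyl member by -6.5 kcal/mol; that takes the difference from -2.3 kcal/mol to -2.8 kcal/mol: a change of 0.5 kcal/mol.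

For this class the count runs over 315 pairs, which draw on 253 reactions: the median shift of a reaction energy is 4.5 kcal/mol in size, the median change of a difference 0.5 kcal/mol; eight in ten differences change by 1.2 kcal/mol or less; of 240 pairs with a lower member at B3LYP-D3(BJ)/def2-SVP, that member is still the lower at ωB97M-V/def2-TZVP in 201, the other one in none, and the call is too close in 39; this pair is one of the pairs counted for the class.

Looking ahead to the next pair of this class, carry the difference at B3LYP-D3(BJ)/def2-SVP over unchanged; eight times out of ten the difference at ωB97M-V/def2-TZVP lies within 1.2 kcal/mol of that; the lower member stays the lower in 201 of 240 pairs that can be ranked; one reaction energy alone shifts by 4.5 kcal/mol in the median, at least double the 0.5 kcal/mol of a difference; whether either level is right in itself, these counts do not say.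

This pair: a change of 0.5 kcal/mol in the difference, within the 1.2 kcal/mol that covers eight pairs in ten; at B3LYP-D3(BJ)/def2-SVP as at ωB97M-V/def2-TZVP, the lower reaction energy belongs to the isopropyl member.

How often such an estimate holds was counted on some computed cases of the class; for further cases it may hold less often.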